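A: We start at the reactant end of the path, where every bond still stands as drawn. The reaction is `CC(C)O[C:9]1=[C:7](Cl)[CH2:8][S:6](=O)(=O)[CH2:4]1>>CC(C)O[C:9]([C:7](Cl)=[CH2:8])=[CH2:4].O=[S:6]=O`.

B: What does the reactant look like?

A: It is a five-membered ring. S6 carries two oxygens and stands between the methylene carbons C4 and C8. C7 bears the chlorine, C9 bears the isopropoxy group, and the ring double bond joins C7 and C9.

B: And on the other side of the arrow?

A: Two molecules: an open chain of four carbons and sulfur dioxide. S6 keeps both its oxygens and is bonded to neither C4 nor C8, so the ring is gone. The chain runs C8, C7, C9, C4, with the chlorine on C7 and the isopropoxy group on C9.

B: What kind of step is that?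

A: As drawn, from left to right, this step is a cheletropic loss of sulfur dioxide from a 3-sulfolene to a diene.

B: Which bonds have to change?

A: C8-S6 and C4-S6 break. C8-C7 rises to a double bond, C9-C4 rises to a double bond, and C7-C9 drops to a single bond.

B: Then several things are open. How many stages does the path have? Where along it does the transition state stand, and how high is it? And do the two carbon-sulfur bonds go together or one after the other?

A: We can take those in turn along the path. Energies are given in electronic energy at B3LYP-D3(BJ)/def2-SVP in the gas phase, unless something else is named, and a barrier is counted from the minimum at the reactant end of the path. By bond order is meant the Wiberg bond order in the IAO basis, by charge the IAO charge.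

B: Start with the stages.

A: The path has a single stage.

B: Where is the top of the climb?

A: The transition state comes at 46% of the stretch of the path in which the bonds change, and judged by how far the bond changes have come, the transition state is central. Look at S6 and its two carbon neighbours there: at 46% of the stretch of the path in which the bonds change the electronic energy at B3LYP-D3(BJ)/def2-SVP in the gas phase is 18.2 kcal/mol above the minimum at the reactant end of the path, with C8-S6 at 2.40 Å (bond order 0.31), C4-S6 at 2.06 Å (0.52).

B: How high is that as a barrier?

A: The calculation gives a barrier of 18.2 kcal/mol in electronic energy above the minimum at the reactant end of the path at B3LYP-D3(BJ)/def2-SVP in the gas phase. Beside it stands a barrier of 32.4 kcal/mol in electronic energy above the minimum at the reactant end of the path at ωB97M-V/def2-TZVP//B3LYP-D3(BJ)/def2-SVP in the gas phase.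

B: Which of the two carbon-sulfur bonds has come further at the top?

A: At the transition state, C4-S6 is less advanced than C8-S6. Taking the bonds one at a time, C8-S6 reaches half of its change at 40% of the stretch of the path in which the bonds change. For the other bond, C4-S6 reaches half of its change at 57% of that stretch.

B: Now go past the top. What remains between S6 and the two carbons at the far side of the stretch?

A: Look at the same two contacts once more: at 98% of the stretch of the path in which the bonds change the electronic energy at B3LYP-D3(BJ)/def2-SVP in the gas phase is 5.1 kcal/mol above the minimum at the reactant end of the path, with C8-S6 at 2.98 Å (bond order 0.03), C4-S6 at 2.62 Å (0.13).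

At 98% of that stretch the path is not yet at its end: the energy there lies 7.4 kcal/mol above the minimum at the product end of the path. The step has a reaction energy of -2.3 kcal/mol in electronic energy between the minima at the two ends of the path at B3LYP-D3(BJ)/def2-SVP in the gas phase. With the geometries unchanged, a better level, ωB97M-V/def2-TZVP, gives this step a reaction energy of +11.5 kcal/mol. In electronic energy the step is therefore uphill, not downhill.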